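Nothing is taken on trust here; every claim begins at a drawing. `C=C[CH:1](C)[C-:12]=[NH2+:6]` is where the first reaction starts, and `N[CH:7]([N:4]=[O:3])[CH:10]=O` is where the second reaction starts.

Read the first reaction's molecule atom by atom. A vinyl group hangs on C1. C1 also carries a methyl group, the hydrogen H1 and the carbon C12. C12 is drawn with a negative formal charge and with a double bond to N6; N6 holds two hydrogens and a positive formal charge. C12 itself has no hydrogen at the start. Count the bonds to hydrogen off the drawing: two on the terminal methylene, one on the next vinyl carbon, one on C1, three in the methyl group, two on N6, nine altogether.

The end of the first reaction is `C=C/[C:1](C)=[CH:12]/[NH2:6]`. The former H1 now sits on C12. C1-H1 breaks and C12-H1 forms. C1-C12 rises to a double bond, and N6-C12 drops to a single bond. Both formal charges are gone, N6 is the nitrogen of a plain amino group, and the double bond from C1 to C12 stands next to the vinyl group, giving a diene with an amino group at its end. At the saddle point C1, H1 and C12 make up a ring of three, with N6 outside it.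

The second reaction's molecule is built round C7. C7 carries an amino group, one hydrogen, a nitroso group and a formyl group. The nitroso group is N4 with its double bond to O3; the formyl carbon is C10, with its own hydrogen and its own oxygen. No formal charge is drawn anywhere. Count the bonds to hydrogen off the drawing again: two in the amino group, one on C7, one on C10, four altogether.

Its end is `N/[CH:7]=[N+:4](\[O-:3])[CH:10]=O`. The formyl group has moved from C7 to N4. C7-C10 breaks and C10-N4 forms. C7-N4 rises to a double bond, and N4-O3 drops to a single bond. N4 now bears a positive formal charge and O3 a negative one, charges absent at the start. Every hydrogen stays on the atom that held it. At the saddle point C7, C10 and N4 make up a ring of three, with O3 outside it.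

Set side by side, the drawings share a plan. In each, one group leaves a carbon and lands on the neighbouring atom; one bond breaks and one forms; the bond between the old seat and the new seat rises to a double bond, and a double bond from the new seat to an outer atom drops to a single one. In each, three atoms make the ring at the saddle point and a fourth stands outside. The differences stand in the drawings too. What moves is a hydrogen atom in the first reaction and a formyl group in the second. The landing atom is a carbon in one and a nitrogen in the other. Formal charges vanish in the first reaction and appear in the second. The first reaction's molecule has no oxygen; the second has two. The skeletons differ as well: five carbons against two.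

Sorting the two by what moves, one or more of the bonds that form or break in the first reaction end at a hydrogen atom, in the second reaction none does; both start from one molecule and end as one.

Each barrier is counted from the minimum at the reactant end of the path; all stand at ωB97M-V/def2-TZVP on geometries from B3LYP-D3(BJ)/def2-SVP in the gas phase. Temperature 298.15 K; zero-point and thermal terms from a frequency calculation at B3LYP-D3(BJ)/def2-SVP. The barrier of the first reaction, kind by kind, in kcal/mol: 24.3 (electronic energy), 21.4 (with zero-point energy), 21.3 (enthalpy), 21.8 (free energy, harmonic, 1 atm), 21.5 (free energy, low modes after Grimme, 1 M). From electronic energy to free energy, the second reaction's barrier in kcal/mol reads 20.3 (electronic energy), 19.5 (zero-point energy added), 19.0 (enthalpy), 20.6 (free energy, harmonic, 1 atm), 20.2 (free energy, low modes after Grimme, 1 M). A move of the standard state from 1 atm to 1 M changes neither free-energy barrier: one species goes in and one saddle point comes out in each reaction. Apart from the standard state, the last step moves the first reaction's barrier by about -0.2 and the second's by about -0.3 kcal/mol: the low modes' treatment after Grimme.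

With the hydrogen shift set against the formyl shift, the first reaction's barrier is the higher in both: by 4.0 kcal/mol in electronic energy and by 1.3 kcal/mol in free energy (low modes after Grimme, 1 M), a gap narrower by 2.7 kcal/mol. For the move of H1 from C1 to C12, the first reaction's zero-point step, -2.9 kcal/mol, lies between the first and the last tenth of the 830 reactions from one molecule, where a hydrogen goes from carbon to carbon: median -3.7, first and last tenth -5.2 and -2.7 kcal/mol. Where the formyl carbon C10 goes from C7 to N4, the second reaction's zero-point step, -0.8 kcal/mol, lies above the last tenth of the 665 reactions from one molecule with no hydrogen among the atoms whose bonds form or break, whose changing bonds close a ring of three: median -1.8, first and last tenth -2.6 and -1.0 kcal/mol. Taking the two shifts one beside the other, adding zero-point energy moves the first reaction's barrier by -2.9 and the second reaction's by -0.8 kcal/mol: the first reaction's step is the lower by 2.1 kcal/mol. Back to the bonds to hydrogen counted off the drawings: the first reaction has nine modes above 2,500 cm-1 in the reactant and eight at the saddle point; the second has four and four; in both the first count equals the number of bonds to hydrogen atoms. Weighed group by group, of the two zero-point steps the modes above 2,500 cm-1 give -3.9 in the first reaction and +0.4 kcal/mol in the second, 4.3 kcal/mol apart, the lower in the first reaction; all other modes together give +1.0 in the first and -1.2 kcal/mol in the second. Set among other pairs of shifts, as in 79 of 100 pairs of this kind, the reaction with a hydrogen among the atoms whose bonds form or break has the lower zero-point step. The modes above 2,500 cm-1 are the stretches of the bonds to hydrogen; in the first reaction the hydrogen whose bond breaks has no such stretch at the saddle point, and that stretch's zero-point energy comes off the barrier.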